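Question: which bonds change in the step `CC(C)[C:2]([C:3](C)=[O:4])=[C:1]=[O:9].C1C[C:10](=[O:7])C1>>CC(C)[C:2]1=[C:3](C)[O:4][C:10]2(CCC2)[O:7][C:1]1=[O:9]`, and how does its barrier stand within its class?

C2 of `C[C:3](=[O:4])[C:2](=[C:1]=[O:9])C(C)C` carries an isopropyl group and is joined to two further carbons: the ketene carbon C1, doubly bonded to C2 and to O9, and the acetyl carbon C3, which bears a methyl group and is doubly bonded to O4. In `[O:7]=[C:10]1CCC1`, a cyclobutanone, the carbonyl carbon C10 stands in a four-membered ring with two methylene neighbours and is doubly bonded to O7. The step drawn here, read from left to right, is a [4+2] cycloaddition of an alpha-oxoketene with a carbonyl compound to a 1,3-dioxin-4-one.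

Two bonds form: O4-C10 joins the acetyl oxygen to the carbonyl carbon of the ketone, and C1-O7 joins the ketene carbon to the ketone oxygen. O4-C3 drops to a single bond and C3-C2 rises to a double bond, which carries the methyl group at C3 and the isopropyl group at C2. C2-C1 drops to a single bond, and C10-O7 drops to a single bond as well. The product holds a six-membered ring of C1, C2, C3, O4, C10 and O7, and C10, bonded to both O4 and O7, is also a member of the four-membered ring.

A barrier is counted from the separated molecules; the geometries are those optimised in the gas phase, and a solvent model enters by single-point energies on them; one level serves throughout, B3LYP-D3(BJ)/def2-SVP, and the energies are electronic. In the gas phase this step's barrier is 2.9 kcal/mol; in a conductor-like polarizable continuum model of acetonitrile it is 6.2 kcal/mol, and the shift is +3.3 kcal/mol. Looking at all 86 counted steps of this class, the median shift of the barrier is +2.6 kcal/mol; eight of ten lie between +1.2 kcal/mol and +3.4 kcal/mol; this step, itself counted, lies within that span. Where a further step of this class comes in, its barrier in the gas phase plus 2.6 kcal/mol stands for the one in the conductor-like model of acetonitrile, the margin being 1.4 kcal/mol (so far does the span reach from its median); the margin takes up the spread of the shift: how near a continuum model comes to a real solvent is another matter; with 1.4 kcal/mol of margin on 2.6 kcal/mol, eight cases of ten share the sign of the shift, while its size runs from +1.2 kcal/mol to +3.4 kcal/mol. On the present step 2.9 kcal/mol plus 2.6 kcal/mol comes out at 5.5 kcal/mol, beside 6.2 kcal/mol computed in the conductor-like model of acetonitrile, a distance of 0.7 kcal/mol, inside the margin; had nothing been added, 3.3 kcal/mol would lie between the two.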